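In `C[C:4]1([O:2][C:8](=O)O)C[O:9]1>>C[C:4](C[O:9][C:8](=O)O)=[O:2]`, the bond to be made is C8-O9 and the bonds to be broken are C8-O2 and C4-O9. In this step, as in every member of its class, a carbon-oxygen bond forms, two carbon-oxygen bonds break and a carbon-oxygen single bond becomes a double bond; the members are steps that start from one molecule, all from two public data sets and recomputed here. Membership goes by the changing bonds and by which of them share an atom, not by what else the molecule bears; the largest member has 10 non-hydrogen atoms.

The reactant holds a three-membered epoxide ring of C4, O9 and a methylene carbon. C4 is the ring carbon with two further substituents, a methyl group and O2. O2 links C4 to C8, the central carbon of a carbonic monoester group, and C8 also bears a carbonyl oxygen and a hydroxyl group. O9 is bonded to C4 and to the methylene carbon, and it has no bond to C8 in the reactant. Breaking C4-O9 opens the epoxide ring at C4. Breaking C8-O2 leaves O2 bonded to C4 alone, and C4-O2 rises to a double bond. At the saddle point, the reacting atoms C4, O2, C8 and O9 form a ring of four atoms. The product is open-chain: C4 is now a ketone carbon, and the new C8-O9 bond makes O9 the ester oxygen between the methylene carbon and C8.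

The two barriers told here count from the minimum at the reactant end of the path; in this class one molecule passes through the saddle point; all at B3LYP-D3(BJ)/def2-SVP in the gas phase, the geometries and harmonic frequencies too. To the electronic barrier is added the change in zero-point energy, the energy that a molecule's vibrations keep even at absolute zero. For this step the calculation gives 40.1 kcal/mol in electronic energy and 38.3 kcal/mol with zero-point energy: its correction is -1.8 kcal/mol. -2.7 kcal/mol is the median correction over 110 of the class's steps, and -3.4 kcal/mol to -1.6 kcal/mol holds four in five of them; the step told here lies inside that range. An estimate for a further step of the class: its electronic barrier with 2.7 kcal/mol taken off, give or take 1.1 kcal/mol; at least four counted steps in five bear that out. For this step the median correction gives 37.4 kcal/mol, the computed barrier 38.3 kcal/mol: a gap of 0.9 kcal/mol, inside the margin.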